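Bonds to account for in `C[C@@H:3]1[CH:4]=[C:2](C(=O)C(F)(F)F)[CH2:5][N:7]=[N:6]1>>C/[CH:3]=[CH:4]/[C:2](C(=O)C(F)(F)F)=[CH2:5].[N:7]#[N:6]`: C3-N6 and C5-N7 on the breaking side, then C3-C4, C2-C5, N7-N6 and C4-C2 changing order.

As drawn, from left to right, this step is a retro-Diels-Alder loss of dinitrogen from a 3,6-dihydropyridazine to a diene.

The reactant is a six-membered ring: going round it gives C3, C4, C2, C5, N7, N6 and back to C3. As drawn it holds two double bonds, one between C4 and C2 and one between N7 and N6. The two nitrogens sit side by side, N6 bonded to C3 and N7 bonded to C5, and neither carries anything beyond its ring bonds.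

Now the substituents. C3 carries a methyl group and one hydrogen, and it is the one stereocentre of the ring. C4 carries one hydrogen. C2 carries no hydrogen; it bears the trifluoroacetyl group, a carbonyl bonded to a trifluoromethyl group. C5 is a methylene with two hydrogens.

Two bonds break, C3-N6 and C5-N7, and both nitrogens leave the ring as one unit. As drawn, no bond forms between atoms that were unbonded in the reactant; every other change is a change of order. N7-N6 rises to a triple bond, which gives dinitrogen. In the open-chain diene that remains, C3-C4 rises to a double bond, drawn trans, with the methyl group on C3 and C2 on C4 on opposite sides. C2-C5 rises to a double bond ending in a terminal methylene, and C4-C2 drops to a single bond between the two. C3 loses its stereocentre. The trifluoroacetyl group stays on C2, and the methyl group stays on C3.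

Counted from the reactant at its lowest located minimum: electronic energies, gas phase, geometries from B3LYP-D3(BJ)/def2-SVP throughout.

This step's barrier is 7.5 kcal/mol at B3LYP-D3(BJ)/def2-SVP and 6.1 kcal/mol at B3LYP-D3(BJ)/def2-TZVP: it moves by -1.4 kcal/mol.

That move has a median of -1.7 kcal/mol in its class (326 steps computed alike) and runs from -2.0 kcal/mol to -1.2 kcal/mol in eight of ten: this step lies inside that span.

What to allow for on a next step of this class computed alike: 0.5 kcal/mol around the barrier at B3LYP-D3(BJ)/def2-SVP with the class's median added, as in eight of ten or more of these steps.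

Tried on this step: 5.8 kcal/mol expected, 6.1 kcal/mol found at B3LYP-D3(BJ)/def2-TZVP: off by 0.3 kcal/mol, inside the allowance.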